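`C[C:6]([CH:8]=[CH2:4])=[CH2:2].O=[N+]([O-])[CH:7]=[CH2:1]`

Both reactions join a substituted butadiene to the same partner, nitroethene `[CH2:1]=[CH:7][N+](=O)[O-]`, and both give a cyclohexene that carries the nitro group on C7. The bookkeeping is identical as well. C4-C7 forms and C2-C1 forms, C8-C6 rises to a double bond, and C4-C8, C6-C2 and C7-C1 each drop to a single bond. In both cases the reacting atoms form a ring of six atoms at the transition state, and the approach is endo.

The one thing that varies is the group on C6. The methyl member starts from `C[C:6]([CH:8]=[CH2:4])=[CH2:2]`, the fluoro member from `F[C:6]([CH:8]=[CH2:4])=[CH2:2]`. C6 itself receives no new bond. It stands next to C2, one terminus of the diene, and is separated from the other terminus, C4, by C8. Two questions are open. What does the exchange of the group do to the barrier? Does it alter the way in which the two new bonds share the work at the transition state?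

The energies need a convention: what follows is electronic energy at ωB97M-V/def2-TZVP on geometries from B3LYP-D3(BJ)/def2-SVP in the gas phase wherever nothing else is named, with each barrier counted from the separated molecules. In the calculation, from the methyl member to the fluoro member the barrier in electronic energy above the separated molecules at ωB97M-V/def2-TZVP//B3LYP-D3(BJ)/def2-SVP in the gas phase goes up by 1.7 kcal/mol, from 14.5 kcal/mol to 16.2 kcal/mol.

The transition states come next, and here by bond order is meant the Wiberg bond order in the IAO basis, at B3LYP-D3(BJ)/def2-SVP. The varied group is the neighbour of C2. The bond to ask about at the outset is C2-C1, set against C4-C7 at the remote end of the diene. For the diene with the methyl group, at the transition state of the methyl member, C4-C7 is less advanced than C2-C1. For the diene with fluorine on C6, at the transition state of the fluoro member, C4-C7 is less advanced than C2-C1. How far along the path do these saddle points lie? By the computed bond orders, the transition state is early in both members. Set side by side in detail, the two members are about the same in the mean share of their change in bond order that the two forming bonds have made, the share of its change in bond order that C4-C7 has made, the share of its change in bond order that C2-C1 has made and the synchronicity, all at the transition state.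

Where does the step end in each case? For the two cyclohexenes, `CC1=CC[C@H]([N+](=O)[O-])CC1` and `O=[N+]([O-])[C@@H]1CC=C(F)CC1`, the reaction energy in electronic energy between the separate, relaxed molecules of the two sides at ωB97M-V/def2-TZVP//B3LYP-D3(BJ)/def2-SVP in the gas phase for the methyl member, -51.3 kcal/mol, and that for the fluoro member, -50.8 kcal/mol, are about the same.

There remains the barrier at the level of the geometries themselves, where the barrier in electronic energy above the separated molecules at B3LYP-D3(BJ)/def2-SVP in the gas phase for the fluoro member, 8.9 kcal/mol, is higher than that for the methyl member, 6.9 kcal/mol.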